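In `C1CC[C:3]([CH3:6])([N+:8](=[O:1])[O-:4])C1>>C1CC[C:3](=[CH2:6])C1.[N:8](=[O:1])[OH:4]` the bonds to be made and broken are three: H6-O4 forms, and H6-C6 and C3-N8 break. The step drawn here, read from left to right, is a five-centre loss of nitrous acid from a nitroalkane.

The reactant, `[CH3:6][C:3]1([N+:8](=[O:1])[O-:4])CCCC1`, is a saturated ring of five carbon atoms in which one ring carbon, C3, carries two substituents: a methyl group, whose carbon is C6, and a nitro group, whose nitrogen is N8. C3 bears no hydrogen; its four neighbours are C6, N8 and the two ring carbons beside it. The three hydrogens of the methyl group are drawn alike, and the label H6 marks the one that is transferred. The nitro group is drawn with a formal positive charge on N8, a double bond from nitrogen to O1 and a single bond from nitrogen to O4, and O4 carries the formal negative charge. Read along the bonds of the reactant, the atoms of the change form the open chain H6, C6, C3, N8, O4, with the hydrogen at one end and the oxygen that receives it at the other. The two bonds that break start from neighbouring carbons, C6 and C3. No further substituent stands at the reacting atoms: C6 carries hydrogens alone, and the four remaining ring carbons each carry two hydrogens.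

One molecule becomes two. C6-C3 rises to a double bond, which gives methylenecyclopentane, `[CH2:6]=[C:3]1CCCC1`, with C3 now bearing a methylene end that has two hydrogens on C6. The other product is nitrous acid, `[O:1]=[N:8][OH:4]`, in which O4 now bears the former H6 and no formal charge remains on N8 or O4.

Gas phase, electronic energies, barriers from the reactant at its lowest located minimum; the geometries come from B3LYP-D3(BJ)/def2-SVP. From B3LYP/def2-SVP to B3LYP-D3(BJ)/def2-SVP this step's barrier goes from 41.5 kcal/mol to 41.8 kcal/mol: by +0.3 kcal/mol. Over 37 steps of the class, computed alike, that change has a median of +0.2 kcal/mol; its middle eight tenths run from -0.1 kcal/mol to +0.7 kcal/mol: this step lies inside that span. A small median move, +0.2 kcal/mol: what counts on a next step of this class computed alike is the allowance, 0.5 kcal/mol around the barrier at B3LYP/def2-SVP with the median added: it held in eight of ten or more of these steps. For this step too the sum came within the allowance: 41.7 kcal/mol, 0.1 kcal/mol from its barrier at B3LYP-D3(BJ)/def2-SVP; without the median added the miss is 0.3 kcal/mol; this step is one of the 37 steps counted.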